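At the reactant end of the path, every bond stands as drawn in the reaction `CS[C:5]([O:1][C@@H:8](CCOC(C)=O)[CH2:3]C)=[S:9]>>CC(=O)OCC/[CH:8]=[CH:3]/C.CS[C:5](=[O:1])[SH:9]`. As drawn, from left to right, this step is a Chugaev elimination. The reactant `CS[C:5]([O:1][C@@H:8](CCOC(C)=O)[CH2:3]C)=[S:9]` is built around O1, which joins C8 to C5. C5 also carries the methylthio group and is double-bonded to S9, a sulfur with no other neighbour. C8 carries the side chain that ends in the acetate ester, and next to it stands C3, which holds H3 and a methyl group.

Reading the two sides of the reaction gives the changes. H3 moves from C3 to S9, so H3-S9 forms and H3-C3 breaks. C8-O1 breaks as well. C3-C8 rises to a double bond in the alkene `C/[CH:3]=[CH:8]/CCOC(C)=O`, which keeps the methyl group and the ester chain. O1-C5 rises to a double bond and C5-S9 drops to a single bond, which gives `CS[C:5](=[O:1])[SH:9]`, with the former H3 now on S9. At the transition state the reacting atoms form a ring of six atoms: S9, H3, C3, C8, O1 and C5. Two matters stay open: where the transition state stands, and how the changes of these bonds are timed.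

Energies need a common footing: energies are given in electronic energy at B3LYP-D3(BJ)/def2-SVP in the gas phase and a barrier is counted from the minimum at the reactant end of the path, unless something else is named. For the bonds, the charges are IAO charges and the bond orders are of Wiberg's kind, in the IAO basis. The bonds to watch are H3-S9, H3-C3 and C8-O1. In the calculation, the point at 4% of the stretch of the path in which the bonds change has an electronic energy at B3LYP-D3(BJ)/def2-SVP in the gas phase of 15.4 kcal/mol above the minimum at the reactant end of the path, with 2.25 Å for H3-S9 (bond order 0.05), 1.10 Å for H3-C3 (0.88), 1.60 Å for C8-O1 (0.78).

Where does the transition state lie? Along the stretch, 54% of the stretch of the path in which the bonds change lies before the transition state. The three forming and breaking bonds have made 44% of their change in bond order at the transition state, on average: by that measure (under 40% early, over 60% late) it is central; where it lies on the way, in per cent of the stretch, is another measure. How high does it stand? The computed climb comes out as a 29.6 kcal/mol barrier above the minimum at the reactant end of the path, in electronic energy at B3LYP-D3(BJ)/def2-SVP in the gas phase. Beside it stands a 35.1 kcal/mol barrier above the minimum at the reactant end of the path, in electronic energy at ωB97M-V/def2-TZVP//B3LYP-D3(BJ)/def2-SVP in the gas phase.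

With H3-S9, H3-C3 and C8-O1 in view again, the point at 54% of the stretch of the path in which the bonds change has an electronic energy at B3LYP-D3(BJ)/def2-SVP in the gas phase of 29.6 kcal/mol above the minimum at the reactant end of the path, with 1.86 Å for H3-S9 (bond order 0.28), 1.22 Å for H3-C3 (0.61), 2.15 Å for C8-O1 (0.25). From the point at 54% of that stretch the energy has 25.9 kcal/mol yet to fall to the minimum at the product end of the path. The calculation gives a reaction energy that comes to 3.7 kcal/mol between the minima at the two ends of the path, in electronic energy at B3LYP-D3(BJ)/def2-SVP in the gas phase.

Do the bonds change together or one after the other? Along the path H3-S9 lags behind C8-O1, and along the path H3-C3 lags behind C8-O1. The stretch carries a mark for each drawn bond: C8-O1 reaches half of its change at 39% of the stretch of the path in which the bonds change, H3-C3 reaches half of its change at 62% of that stretch, and H3-S9 reaches half of its change at 63% of that stretch. Along the path the bonds change in one stage. Along the path H3-C3 and H3-S9 change together.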